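The question is how high the barrier of the step `CCC(=O)[N-:2][N+:3](C)=[CH2:8].N#CC[CH:4]=[CH2:6]>>CCC(=O)[N:2]1[N:3](C)[CH2:8][C@H:4](CC#N)[CH2:6]1` stands, and how that number depends on where and how it is counted.

In the reactant `[CH2:8]=[N+:3](C)[N-:2]C(=O)CC`, N2 carries the negative charge and the propanoyl group, while N3 carries the positive charge, a methyl group and the double bond to the methylene carbon C8. In the reactant `[CH2:6]=[CH:4]CC#N`, the double bond joins C4, which bears the cyanomethyl group, to the terminal methylene carbon C6. Two bonds form, C8-C4 and N2-C6. C8-N3 and C4-C6 each drop to a single bond. The product `CCC(=O)N1C[C@@H](CC#N)CN1C` is a five-membered ring. The step drawn here, read from left to right, is a 1,3-dipolar cycloaddition of an azomethine imine to an alkene. The saddle point in question has the exo shape, with cyanomethyl as the reference group.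

From the structures one would expect the propanoyl group on N2 to delocalize the negative charge and to stabilize the dipole, and that should raise the barrier. The forecaster judged the alkene to be only weakly activated by a cyano group one carbon removed. The forecaster argued that two new single bonds would replace the carbon-carbon pi bond and the pi system of the dipole. It concluded that the step should run strongly downhill.

The setting, unless another is named: electronic energy, ωB97M-V/def2-TZVP//B3LYP-D3(BJ)/def2-SVP, the gas phase, with a barrier measured from the separated molecules. The calculation gives a 12.0 kcal/mol barrier in electronic energy above the separated molecules at ωB97M-V/def2-TZVP//B3LYP-D3(BJ)/def2-SVP in the gas phase. The blind forecast of 17.5 kcal/mol for the barrier in electronic energy above the separated molecules at ωB97M-V/def2-TZVP//B3LYP-D3(BJ)/def2-SVP in the gas phase turned out 5.5 kcal/mol too high.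

A second starting point gives the same saddle point a 15.7 kcal/mol barrier in electronic energy above the complex of the two partners at ωB97M-V/def2-TZVP//B3LYP-D3(BJ)/def2-SVP in the gas phase. How far apart the two zeros lie is a question of its own: counted from the complex of the two partners the barrier in electronic energy at B3LYP-D3(BJ)/def2-SVP in the gas phase is 4.8 kcal/mol higher than counted from the separated molecules. One caution: in a basis of this size each partner borrows the other's basis functions once the two are close, which lowers the complex and the transition state by a few kcal/mol against the separated molecules (basis-set superposition).

Turning to the method, keeping the structures of the saddle point and of the minima on both sides as B3LYP-D3(BJ)/def2-SVP gave them, the barrier in electronic energy above the separated molecules in the gas phase is 6.8 kcal/mol at B3LYP-D3(BJ)/def2-SVP, 10.2 kcal/mol at B3LYP-D3(BJ)/def2-TZVP, 12.3 kcal/mol at M06-2X/def2-TZVP, 5.9 kcal/mol at PBE0-D3(BJ)/def2-SVP and 12.0 kcal/mol at ωB97M-V/def2-TZVP. Taken one at a time, set against B3LYP-D3(BJ)/def2-SVP, B3LYP-D3(BJ)/def2-TZVP//B3LYP-D3(BJ)/def2-SVP raises the barrier, counted from the separated molecules, by 3.4 kcal/mol; both barriers are in electronic energy in the gas phase. Next, set against B3LYP-D3(BJ)/def2-SVP, M06-2X/def2-TZVP//B3LYP-D3(BJ)/def2-SVP raises the barrier, counted from the separated molecules, by 5.5 kcal/mol; both barriers are in electronic energy in the gas phase. Finally for the methods, set against B3LYP-D3(BJ)/def2-SVP, PBE0-D3(BJ)/def2-SVP//B3LYP-D3(BJ)/def2-SVP moves the barrier, counted from the separated molecules, by 0.9 kcal/mol: the two values count as about the same; both barriers are in electronic energy in the gas phase.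

Solvent comes last: going from the gas phase to a conductor-like polarizable continuum model of acetonitrile at B3LYP-D3(BJ)/def2-SVP, in electronic energy, raises the barrier, counted from the separated molecules, by 2.3 kcal/mol, and going from the gas phase to the SMD (solvation model based on density) continuum model of acetonitrile at B3LYP-D3(BJ)/def2-SVP, in electronic energy, raises the barrier, counted from the separated molecules, by 1.7 kcal/mol. In the other solvent, going from the gas phase to a conductor-like polarizable continuum model of toluene at B3LYP-D3(BJ)/def2-SVP, in electronic energy, raises the barrier, counted from the separated molecules, by 1.3 kcal/mol, and going from the gas phase to the SMD (solvation model based on density) continuum model of toluene at B3LYP-D3(BJ)/def2-SVP, in electronic energy, moves the barrier, counted from the separated molecules, by 0.8 kcal/mol: the two values count as about the same.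

What remains is where the step leads. The path shows a -40.2 kcal/mol reaction energy in electronic energy between the minima at the two ends of the path at ωB97M-V/def2-TZVP//B3LYP-D3(BJ)/def2-SVP in the gas phase. The step also has a -37.0 kcal/mol reaction energy in electronic energy between the minima at the two ends of the path at B3LYP-D3(BJ)/def2-SVP in the gas phase. The two sides show a -49.9 kcal/mol reaction energy in electronic energy between the separate, relaxed molecules of the two sides at ωB97M-V/def2-TZVP//B3LYP-D3(BJ)/def2-SVP in the gas phase. The blind forecast of -37.0 kcal/mol for the reaction energy in electronic energy between the separate, relaxed molecules of the two sides at ωB97M-V/def2-TZVP//B3LYP-D3(BJ)/def2-SVP in the gas phase turned out 12.9 kcal/mol too high.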